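Which bonds change in this step, and what should I allow for on the barrier of a next step like it?

Take the drawing as it stands, and look at the groups on the reacting atoms: `CN(C)C(=O)[CH:7]=[N+:2]=[N-:4].C[C:3]#[C:1]C(F)F>>CN(C)C(=O)[C@@H:7]1[N:2]=[N:4][C:1](C(F)F)=[C:3]1C`. As drawn, from left to right, this step is a 1,3-dipolar cycloaddition of a diazo compound to an alkyne. In `CN(C)C(=O)[CH:7]=[N+:2]=[N-:4]`, C7 carries one hydrogen and a dimethylamide group, attached through its carbonyl carbon. C7 is double-bonded to N2, which bears the formal positive charge, and N4, at the end of the chain, bears the formal negative charge. In `C[C:3]#[C:1]C(F)F`, the triple bond runs between C3 and C1: C3 carries a methyl group and C1 a difluoromethyl group. Two bonds form, C7-C3 and N4-C1. C7-N2 drops to a single bond, and C3-C1 drops to a double bond. In the product `C[C:3]1=[C:1](C(F)F)[N:4]=[N:2][C@H:7]1C(=O)N(C)C`, the new bonds close a ring. C7, now singly bonded to both its ring neighbours, is the one saturated carbon in that ring, and neither nitrogen carries a formal charge.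

Gas phase, electronic energies, barriers from the complex of the two partners; the geometries come from B3LYP-D3(BJ)/def2-SVP. -1.3 kcal/mol: by so much this step's barrier moves from M06-2X/def2-TZVP, 25.9 kcal/mol, to ωB97M-V/def2-TZVP, 24.6 kcal/mol. In its class the 54 steps computed alike have a median move of -1.5 kcal/mol; eight of ten are found in the span from -2.1 kcal/mol to -1.1 kcal/mol: this step lies inside that span. For a next step computed alike, put the ωB97M-V/def2-TZVP barrier at the M06-2X/def2-TZVP barrier plus the class's median, allowance 0.6 kcal/mol: in the class itself that held for eight of ten or more of the steps. If nothing is added, this step's barrier at M06-2X/def2-TZVP is 1.3 kcal/mol off the one at ωB97M-V/def2-TZVP; the class's median added gives a sum of 24.4 kcal/mol, 0.2 kcal/mol away: within the allowance. This step is one of the 54 steps counted.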